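In the reactant of the step `C[C:2]1=[C:6](Br)[C@H:7]2CC[C@@H:3]1[C:5]2=[O:1]>>C[C:2]1=[CH:3]CC[CH:7]=[C:6]1Br.[C-:5]#[O+:1]`, the carbonyl carbon C5 spans C3 and C7 as a one-carbon bridge, and O1 is its carbonyl oxygen. As drawn, from left to right, this step is a cheletropic loss of carbon monoxide from a cyclic ketone to a diene. C3 stands next to C2, which bears the methyl group; C7 stands next to C6, which bears the bromine atom. The reactant side is a single molecule, a bicyclic ketone built on a six-membered carbon ring, with one ring double bond, between C2 and C6, and two methylene groups in the ring between C3 and C7. The product side holds two molecules: the diene `C[C:2]1=[CH:3]CC[CH:7]=[C:6]1Br`, a six-membered carbon ring with two double bonds, and carbon monoxide, `[C-:5]#[O+:1]`. Both bonds from C5 to the ring are gone: C7-C5 breaks and C3-C5 breaks, and no new bond joins atoms that stand apart in the reactant. C7-C6 rises to a double bond, C2-C3 rises to a double bond, and C6-C2 drops to a single bond. C5-O1 rises to a triple bond, drawn with a negative formal charge on C5 and a positive one on O1. C3 and C7 are stereocentres in the reactant; in the diene each is a doubly bonded ring carbon bearing one hydrogen. Geometries, harmonic frequencies and energies are all computed at B3LYP-D3(BJ)/def2-SVP in the gas phase; each reaction energy is the difference between the separate, relaxed molecules of the two sides: what the product side has, less what the reactant side has; the class is one in which one molecule becomes two. For this step the calculation gives a reaction energy of 12.5 kcal/mol in electronic energy and of 8.5 kcal/mol with zero-point energy: its correction is -4.0 kcal/mol. Zero-point energy is what vibrations hold even at absolute zero; two molecules made from one have fewer vibrations together than the one had. Across all classes, over 8,144 computed steps in which one molecule becomes two (none larger than 24 non-hydrogen atoms), the correction has a median of -3.8 kcal/mol, and four in five lie between -5.0 kcal/mol and -2.4 kcal/mol; so a step of no known class is estimated by its electronic reaction energy less 3.8 kcal/mol, with 1.4 kcal/mol as the margin. Counting this class alone, 454 steps give a median correction of -4.1 kcal/mol, four in five between -4.3 kcal/mol and -3.8 kcal/mol; this step's own correction lies inside that range. Knowing the class sharpens the estimate: take 4.1 kcal/mol off the electronic reaction energy of a further step to reach the one with zero-point energy, margin 0.3 kcal/mol, as far as that range reaches from the median; the two margins come from how far the corrections scatter; the error of the level itself is in neither. On this step the coarser rule gives 8.7 kcal/mol against 8.5 kcal/mol computed: 0.2 kcal/mol apart, inside the coarser rule's margin of 1.4 kcal/mol. With the class known, 12.5 kcal/mol less 4.1 kcal/mol comes to 8.4 kcal/mol, which leaves 0.1 kcal/mol to the computed 8.5 kcal/mol, inside the class's margin of 0.3 kcal/mol; of the two the class's rule lands nearer.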